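How close can somebody come to the barrier and the transition state of this step by looking at the structures alone?

Let us take that slowly, and start with what the forecaster had in front of it. It could see the two structures and the bonds that change, and it could see no number of the calculation. You can look at the same drawing: `C=C[C:6]#[N+:7][O-:8].CC(C)(C)[C:3]#[CH:9]>>C=C[c:6]1[n:7][o:8][cH:9][c:3]1C(C)(C)C`. The step drawn here, read from left to right, is a 1,3-dipolar cycloaddition of a nitrile oxide to an alkyne. Partner A is `C=C[C:6]#[N+:7][O-:8]`, which bears C6, N7 and O8, and partner B is `[CH:9]#[C:3]C(C)(C)C`, which bears C3 and C9.

Read the drawing atom by atom. In partner A, C6 carries the vinyl group and is triply bonded to N7, and N7 carries O8. The formal charges are plus on N7 and minus on O8. In partner B, C3 carries the tert-butyl group and is triply bonded to C9, which carries a hydrogen. The new bonds are C6-C3 and O8-C9, and in the product they close a ring of five atoms: C6, N7, O8, C9 and C3. The vinyl group and the tert-butyl group end up on neighbouring ring atoms.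

Now follow the forecaster, beginning with the barrier. The forecaster reasoned that C6 is the more electrophilic end of the dipole, and it thought C9 the alkyne end with the larger coefficient in the filled orbital. It concluded that the natural pairing would put C6 on C9. It expected the drawn pairing to be the less favourable orbital match. It expected the vinyl group on C6 to sit right next to the tert-butyl group at the transition state. The forecaster argued that these two things should push the barrier up. The vinyl group should also conjugate with the dipole and slightly stabilize the reactant, and that should nudge the barrier upward too.

For the geometry, the forecaster expected the tert-butyl group on C3 to hold C6 back. The two forming bonds should then be close to even, with the carbon-carbon distance somewhat shorter than the carbon-oxygen one. The forecaster reasoned that both partners are unsaturated and that the ring forms while much bond order is intact. It concluded that the transition state would be early, with long forming bonds.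

Now the calculation, one item at a time, beginning with the lengths. The optimised saddle point has C6-C3 at 2.33 Å at the transition state. The forecast of 2.25 Å for C6-C3 was 0.08 Å too short, which counts as a hit. The second new bond appears in the same structure with O8-C9 at 2.22 Å. The forecast of 2.38 Å for O8-C9 was 0.16 Å too long. The guess that the carbon-carbon distance would be shorter than the carbon-oxygen one does not hold. The calculation also has C6-C3 at 1.45 Å at the product end of the path and O8-C9 at 1.34 Å.

Next, how far have the bonds come? By bond order is meant the Wiberg bond order in the IAO basis, at B3LYP-D3(BJ)/def2-SVP. On the shape of the path, the path runs in one stage. The new bonds at the saddle point carry a bond order of 0.26 for C6-C3 at the transition state and a bond order of 0.23 for O8-C9. The bonds that the partners bring along stand at a bond order of 1.43 for N7-O8, a bond order of 2.06 for C6-N7 and a bond order of 2.59 for C3-C9. C6-C3 has covered 22% of the way to its product bond order, and O8-C9 has covered 20% of the way to its product bond order. On average the two forming bonds stand at 21% of their change in bond order, and the calculation has a synchronicity of 0.95 at the transition state. The blind forecast that the transition state would be early holds: the saddle point is early.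

That leaves the energies. The setting, unless another is named: electronic energy with zero-point energy, ωB97X-D/def2-TZVP//B3LYP-D3(BJ)/def2-SVP, the gas phase, with a barrier measured from the complex of the two partners. The step as a whole comes with a -70.0 kcal/mol reaction energy between the minima at the two ends of the path, in electronic energy with zero-point energy at ωB97X-D/def2-TZVP//B3LYP-D3(BJ)/def2-SVP in the gas phase. Look next at the frontier orbitals of the two partners: the gap from the HOMO of partner A to the LUMO of partner B at B3LYP-D3(BJ)/def2-SVP, 8.1 eV, is larger than the gap from the HOMO of partner B to the LUMO of partner A at B3LYP-D3(BJ)/def2-SVP, 5.7 eV. The price of reaching the saddle point is split between the partners, and the electronic distortion energy of partner B at B3LYP-D3(BJ)/def2-SVP in the gas phase, 9.9 kcal/mol, is smaller than that of partner A, 18.9 kcal/mol. The 18.9 kcal/mol of electronic energy to distort partner A, the 9.9 kcal/mol of electronic energy to distort partner B and the electronic interaction energy of -13.7 kcal/mol between them add up to the barrier of 15.1 kcal/mol in electronic energy above the separated molecules at B3LYP-D3(BJ)/def2-SVP in the gas phase. Finally, the climb that you asked about comes out as a barrier of 25.0 kcal/mol above the complex of the two partners, in electronic energy with zero-point energy at ωB97X-D/def2-TZVP//B3LYP-D3(BJ)/def2-SVP in the gas phase. The blind forecast of 14.5 kcal/mol for the barrier in electronic energy with zero-point energy above the complex of the two partners at ωB97X-D/def2-TZVP//B3LYP-D3(BJ)/def2-SVP in the gas phase was 10.5 kcal/mol too low.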